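What can be read off the drawings before any energy is asked for? In `Cl[C:4]#[N+:6][O-:9]` the carbon C4 bears a chlorine, and N6 stands between C4 and the formally negative O9. In `CO[C:8]1=[CH:3]C(=O)CCC1` the carbon C8 bears a methoxy group, and its neighbour C3 bears one hydrogen and sits next to the ring carbonyl. The product is `CO[C@@:8]12CCCC(=O)[C@@H:3]1[O:9][N:6]=[C:4]2Cl`. C4-C8 forms and O9-C3 forms, and the reacting atoms make a ring of five atoms at the transition state. C8 ends with four substituents other than hydrogen.

How high should the climb be? The forecaster reasoned that C4 is the electrophilic end of its molecule and that C3 is the nucleophilic carbon of the other. It reasoned that joining C4 to C8 would leave the charge transfer poorly aligned. It expected a further cost from making a fully substituted centre at C8, and it thought that the chlorine would make its molecule less reactive. The barrier was therefore expected to lie above that of the simplest additions of this kind. For the reaction energy the forecaster reasoned that two new sigma bonds would repay the lost pi bonding strongly. It expected the lost conjugation and the quaternary carbon to take back some of that gain.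

Before any value means something, its convention has to be known: energies are given in electronic energy at ωB97M-V/def2-TZVP//B3LYP-D3(BJ)/def2-SVP in the gas phase, unless something else is named, and a barrier is counted from the separated molecules. With that fixed, the saddle point stands as a 16.3 kcal/mol barrier in electronic energy above the separated molecules at ωB97M-V/def2-TZVP//B3LYP-D3(BJ)/def2-SVP in the gas phase. On the height of the climb, the blind forecast of 17.0 kcal/mol for the barrier in electronic energy above the separated molecules at ωB97M-V/def2-TZVP//B3LYP-D3(BJ)/def2-SVP in the gas phase was 0.7 kcal/mol too high, which counts as a hit. The other side of the path comes out with a reaction energy of -45.1 kcal/mol in electronic energy between the separate, relaxed molecules of the two sides at ωB97M-V/def2-TZVP//B3LYP-D3(BJ)/def2-SVP in the gas phase. The blind forecast of -32.0 kcal/mol for the reaction energy in electronic energy between the separate, relaxed molecules of the two sides at ωB97M-V/def2-TZVP//B3LYP-D3(BJ)/def2-SVP in the gas phase was 13.1 kcal/mol too high.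

From where else can the count start? The two molecules form a complex, and from there the calculation finds a 20.0 kcal/mol barrier in electronic energy above the complex of the two partners at ωB97M-V/def2-TZVP//B3LYP-D3(BJ)/def2-SVP in the gas phase. At the geometry's own level, counted from the complex of the two partners the barrier in electronic energy at B3LYP-D3(BJ)/def2-SVP in the gas phase is 5.9 kcal/mol higher than counted from the separated molecules. One caution: in a basis of this size each partner borrows the other's basis functions once the two are close, which lowers the complex and the transition state by a few kcal/mol against the separated molecules (basis-set superposition).

What do other levels make of the same geometries? Set side by side, keeping the structures of the saddle point and of the minima on both sides as B3LYP-D3(BJ)/def2-SVP gave them, the barrier in electronic energy above the separated molecules in the gas phase is 10.4 kcal/mol at B3LYP-D3(BJ)/def2-SVP, 20.4 kcal/mol at M06-2X/def2-TZVP, 11.3 kcal/mol at PBE0-D3(BJ)/def2-SVP, 15.6 kcal/mol at ωB97X-D/6-311+G(d,p) and 16.3 kcal/mol at ωB97M-V/def2-TZVP. What does a surrounding medium do? For one model, going from the gas phase to a conductor-like polarizable continuum model of acetonitrile at B3LYP-D3(BJ)/def2-SVP, in electronic energy, raises the barrier, counted from the separated molecules, by 1.7 kcal/mol. For a second model, going from the gas phase to the SMD (solvation model based on density) continuum model of toluene at B3LYP-D3(BJ)/def2-SVP, in electronic energy, raises the barrier, counted from the separated molecules, by 1.1 kcal/mol.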